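`C[C:1](=[O:7])/[CH:4]=[CH:5]\[O:3][SiH2:2]c1ccco1`

I need O7-Si2 made and O3-Si2 broken, and the whole change stands here: `C[C:1](=[O:7])/[CH:4]=[CH:5]\[O:3][SiH2:2]c1ccco1>>C/[C:1]([O:7][SiH2:2]c1ccco1)=[CH:4]/[CH:5]=[O:3]`. As drawn, from left to right, this step is a 1,5-shift of a silyl group between the two oxygens of a silyl enol ether of a 1,3-dicarbonyl compound.

Let me read the structures. Si2 carries two hydrogens and a five-membered ring with one oxygen in it, and that ring is the same on both sides. In the reactant Si2 is bonded to O3. O3 is bonded to C5. C5 is double-bonded to C4, C4 is joined to C1, and C1 carries the methyl group and the carbonyl oxygen O7. So the chain from O3 to O7 runs through three carbons. In the product Si2 is bonded to O7. The drawing also moves its double bonds. C1-C4 rises to a double bond. C5-O3 rises to a double bond. O7-C1 drops to a single bond. C4-C5 drops to a single bond. The carbon skeleton stays as it was. I commit to that reading.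

Three questions stay open. How high is the barrier for Si2 to pass from O3 to O7? How far does that number differ from level to level? And what is the reaction energy?

The saddle point and the minima on both sides were optimised at B3LYP-D3(BJ)/def2-SVP in the gas phase, and every other level is a single point on those geometries. The level is B3LYP-D3(BJ)/def2-SVP in the gas phase and the energies are given in electronic energy, unless something else is named; a barrier is counted from the reactant at its lowest located minimum.

I take the other levels one at a time, shifts first. Set against B3LYP-D3(BJ)/def2-SVP, B3LYP/6-31G(d)//B3LYP-D3(BJ)/def2-SVP moves the barrier, counted from the reactant at its lowest located minimum, by 0.1 kcal/mol, which counts as about the same, both in electronic energy in the gas phase. Another basis set comes next. Set against B3LYP-D3(BJ)/def2-SVP, B3LYP-D3(BJ)/def2-TZVP//B3LYP-D3(BJ)/def2-SVP moves the barrier, counted from the reactant at its lowest located minimum, by 0.1 kcal/mol, which counts as about the same, both in electronic energy in the gas phase. Now another functional on the same basis set. Set against B3LYP-D3(BJ)/def2-SVP, PBE0-D3(BJ)/def2-SVP//B3LYP-D3(BJ)/def2-SVP lowers the barrier, counted from the reactant at its lowest located minimum, by 1.6 kcal/mol, both in electronic energy in the gas phase. The last level changes both names. Set against B3LYP-D3(BJ)/def2-SVP, ωB97X-D/def2-TZVP//B3LYP-D3(BJ)/def2-SVP moves the barrier, counted from the reactant at its lowest located minimum, by 0.2 kcal/mol, which counts as about the same, both in electronic energy in the gas phase.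

Now I want the barriers themselves, in the same order of levels, with the geometry's own level at the head. On the geometries optimised at B3LYP-D3(BJ)/def2-SVP, the saddle point's and those of the minima on both sides, the barrier in electronic energy above the reactant at its lowest located minimum in the gas phase comes to 5.6 kcal/mol at B3LYP-D3(BJ)/def2-SVP, 5.7 kcal/mol at B3LYP/6-31G(d), 5.5 kcal/mol at B3LYP-D3(BJ)/def2-TZVP, 4.1 kcal/mol at PBE0-D3(BJ)/def2-SVP and 5.4 kcal/mol at ωB97X-D/def2-TZVP.

That leaves the reaction energies, and I keep the same order. The step comes with a 1.0 kcal/mol reaction energy in electronic energy between the separate, relaxed molecules of the two sides at B3LYP-D3(BJ)/def2-SVP in the gas phase. Next stands a 0.7 kcal/mol reaction energy in electronic energy between the separate, relaxed molecules of the two sides at B3LYP/6-31G(d)//B3LYP-D3(BJ)/def2-SVP in the gas phase. Then comes a 1.0 kcal/mol reaction energy in electronic energy between the separate, relaxed molecules of the two sides at B3LYP-D3(BJ)/def2-TZVP//B3LYP-D3(BJ)/def2-SVP in the gas phase. After that I read a 0.2 kcal/mol reaction energy in electronic energy between the separate, relaxed molecules of the two sides at PBE0-D3(BJ)/def2-SVP//B3LYP-D3(BJ)/def2-SVP in the gas phase. Last comes a 1.1 kcal/mol reaction energy in electronic energy between the separate, relaxed molecules of the two sides at ωB97X-D/def2-TZVP//B3LYP-D3(BJ)/def2-SVP in the gas phase.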